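In `F[B-:1](F)([CH2:6][CH:7]=[CH2:4])[N+:8](C1CCC1)=[CH2:5]>>F[B:1](F)[N:8](C1CCC1)[CH2:5][CH2:4][CH:7]=[CH2:6]`, the boron B1 carries two fluorine atoms, the allyl group through its methylene carbon C6, and the nitrogen N8, and that nitrogen bears a cyclobutyl group, a ring of four carbons, and is drawn double-bonded to C5. The step drawn here, read from left to right, is a transfer of the allyl group from boron to the imine carbon within the adduct of an allylborane with an imine, over a ring of six, giving an aminoborane. C5 carries two hydrogens and no other substituent. C4, the far end of the allyl group, is a methylene end too, drawn double-bonded to C7, which carries one hydrogen. The reactant's formal charges stand on neighbouring atoms, negative on B1 and positive on N8. The new carbon-carbon bond C4-C5 forms, and C6-B1 breaks. C4-C7 drops to a single bond, C7-C6 rises to a double bond, and N8-C5 drops to a single bond. The product carries no formal charge: B1 has three neighbours, its two fluorine atoms and N8, and N8 has three, B1, the cyclobutyl group and C5, the head of an unbranched chain of four carbons that ends at C6. The structures are the gas-phase ones throughout, and a solvent model is laid on them in single-point calculations; every barrier is taken from the reactant at its lowest located minimum; all barriers rest on electronic energies from B3LYP-D3(BJ)/def2-SVP. This step's barrier stands at 6.3 kcal/mol in the gas phase and at 7.4 kcal/mol in a conductor-like polarizable continuum model of toluene; the shift with the change of medium is +1.1 kcal/mol. Across the 192 steps counted in this class, eight of ten shifts lie from +0.6 kcal/mol to +1.8 kcal/mol, around a median of +1.1 kcal/mol; this step, itself not counted, lies within that span. Where a further step of this class comes in, to get the barrier in the conductor-like model of toluene, add 1.1 kcal/mol to the one in the gas phase, plus or minus 0.7 kcal/mol, the span's greatest distance from the median; such a margin leaves the continuum model's own error aside; with 0.7 kcal/mol of margin on 1.1 kcal/mol, eight cases of ten share the sign of the shift, while its size runs from +0.6 kcal/mol to +1.8 kcal/mol: which way is settled, how far is not. For the step at hand, 6.3 kcal/mol plus 1.1 kcal/mol gives 7.4 kcal/mol, the very value computed in the conductor-like model of toluene, to the tenth; had nothing been added, 1.1 kcal/mol would lie between the two.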